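On seeing `c1(ccccc1)-c1cn(Cc2ccccc2)[c:8](n1)[O-:3].c1c(ccc(c1)F)[CH2:5][Br:2]>>c1ccc(-c2n[c:8]([O:3][CH2:5]c3ccc(cc3)F)n(c2)Cc2ccccc2)cc1.[Br-:2]`, the forecaster thought of an attack from the back. It pictured O3 bonding to C5 and bromide leaving from the opposite side. What happens here is a halide displacement at carbon by an aryloxide.

What do the drawn structures offer? In the substrate, O3 carries the formal negative charge and is bonded to C8 of a five-membered ring with two nitrogens. In the fluorobenzyl bromide, C5 is a methylene carbon bonded to Br2 and to a benzene ring with fluorine in the para position. The new bond is O3-C5, and C5-Br2 breaks.

How high should the barrier be? The forecaster reasoned that the charge of the anion was shared between O3 and the ring nitrogen next to C8, so the nucleophile should be less reactive than a simple alkoxide. It argued that charge would also have to localise on O3 as the new bond formed. It reasoned that the aromatic ring at C5 would stabilise the transition state and that bromide would be a good leaving group. The forecaster concluded that this balance gave one figure for the barrier.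

How far should the two bonds have changed at the transition state? The forecaster reasoned that the step should be exothermic and that the transition state should therefore be somewhat early. It expected C5-Br2 to be stretched from its length in the reactant by a limited amount, and it expected O3-C5 to be long compared with the same bond in the product ether.

What height does the climb reach? A neural network potential named OrbMol v2 provided both geometries and energies. The zero is the complex of the two partners, with gas-phase electronic energy, if nothing else is said. For this step the computation shows a barrier of 12.9 kcal/mol. The blind forecast of 10.0 kcal/mol for the barrier lies 2.9 kcal/mol under the calculated value. The path started from one starting conformer.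

What bonding marks the saddle point? Wiberg bond orders and charges were taken from GFN2-xTB. The optimised structure has O3-C5 with a bond order of 0.29 in the transition structure and C5-Br2 with a bond order of 0.46. The ring side of O3 shows O3-C8 with a bond order of 1.31.

How is charge shared between the two partners? The substrate has given up charge at the saddle point, and the fluorobenzyl bromide has taken up charge at the transition state.

How long is the forming bond? The product has O3-C5 measuring 1.45 Å at the product end of the path. The saddle point shows an O3-C5 distance of 2.06 Å in the transition structure. The forecast of 2.02 Å for O3-C5 is 0.04 Å shorter than the calculated value.

And the bond to bromine? The reactant has C5-Br2 measuring 1.99 Å at the reactant end of the path. The saddle point has C5-Br2 of length 2.48 Å in the transition state. The forecast of 2.32 Å for C5-Br2 is 0.16 Å shorter than the calculated value. The potential was built to copy ωB97M-V/def2-TZVPD.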